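`C[c:9]1[n:11][n:2][cH:10][n:1][n:3]1.[CH2:4]=[CH2:8]>>C[C@@:9]12[N:11]=[N:2][C@@H:10]([N:1]=[N:3]1)[CH2:8][CH2:4]2`

`C[c:9]1[n:11][n:2][cH:10][n:1][n:3]1.FC(F)(F)[CH:4]=[CH2:8]>>C[C@@:9]12[N:11]=[N:2][C@@H:10]([N:1]=[N:3]1)[CH2:8][C@@H:4]2C(F)(F)F`

Each of the two reactions drawn here, read from left to right, is a Diels-Alder reaction of an azine with an alkene or allene.

The single change between the two structures stands on C4, one of the two alkene carbons: the hydrogen member carries a hydrogen atom there, the trifluoromethyl member a trifluoromethyl group. The changed group thus sits directly on an atom that gains a bond. The azine is the same in both members, a tetrazine: a six-membered ring of two carbons and four nitrogens, in which C9 carries a methyl group and C10 a hydrogen atom. N11 and N2 link C9 to C10 on one side of the ring, N3 and N1 on the other. The alkene is ethene in the hydrogen member and trifluoromethyl-substituted ethene in the trifluoromethyl member, and C8 is a methylene end in both. Two bonds form, C9-C4 and C10-C8, and no bond breaks as drawn. C4-C8 drops to a single bond, as do C9-N3, C9-N11, N1-C10 and N2-C10, while N3-N1 and N11-N2 rise to double bonds. Each product is a bicycle with C9 and C10 as bridgeheads, joined by three two-atom bridges: N11-N2, N3-N1 and C4-C8. All four nitrogens remain in it.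

Every barrier below is an electronic energy in the gas phase; a barrier means, for both members, the height above the separated molecules; two barriers that lie 1.0 kcal/mol or less apart count as too close to call; one set of geometries, from B3LYP-D3(BJ)/def2-SVP, serves both levels.

The barriers at B3LYP-D3(BJ)/def2-SVP are 8.6 kcal/mol for the hydrogen member and 12.3 kcal/mol for the trifluoromethyl member; the gap is 3.7 kcal/mol, and the lower barrier is the hydrogen member's.

At B3LYP-D3(BJ)/def2-TZVP, the hydrogen member has a barrier of 11.4 kcal/mol and the trifluoromethyl member one of 17.3 kcal/mol: the two lie 5.9 kcal/mol apart, and the hydrogen member has the lower barrier.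

Going from B3LYP-D3(BJ)/def2-SVP to B3LYP-D3(BJ)/def2-TZVP, the barrier of the hydrogen member moves by +2.8 kcal/mol, that of the trifluoromethyl member by +5.0 kcal/mol: the gap (the trifluoromethyl member's barrier less the hydrogen member's) goes from +3.7 kcal/mol to +5.9 kcal/mol and so moves by 2.2 kcal/mol.

Over 406 counted pairs, made of 314 reactions of this class, a barrier's move has a median size of 4.3 kcal/mol, a gap's move one of 0.6 kcal/mol, and eight of ten gaps move by no more than 1.3 kcal/mol; counted over the 254 pairs whose gap is called at B3LYP-D3(BJ)/def2-SVP: the same order at B3LYP-D3(BJ)/def2-TZVP in 203, the other order in none, too close to call in 51; the count holds this pair too.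

As for a further pair of this class, the gap at B3LYP-D3(BJ)/def2-SVP stands for the gap at B3LYP-D3(BJ)/def2-TZVP, give or take 1.3 kcal/mol in eight cases of ten; against a gap's 0.6 kcal/mol, a barrier's own median move is 4.3 kcal/mol: twice as much or more; these numbers are on the change of level alone, not on how true either level is.

This pair's own move of the gap, 2.2 kcal/mol, lies beyond the 1.3 kcal/mol of eight in ten; the pair's order holds: the hydrogen member has the lower barrier at B3LYP-D3(BJ)/def2-SVP and at B3LYP-D3(BJ)/def2-TZVP.

How often such an estimate holds was counted on some computed cases of the class; for further cases it may hold less often.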